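`N#C[C:4]#[N+:2][O-:9].COC(=O)[C:5](SC)=[CH2:3]`

Student: If I quote a barrier for this cycloaddition, how far does the number depend on the level I name beside it?

Tutor: Start with the ring of atoms in which the bonds change. At the saddle point the reacting atoms C4, N2, O9, C3 and C5 form a ring of five atoms, with the ester carbonyl group s-trans to the reacting C5-C3 double bond. Three of them come from `N#C[C:4]#[N+:2][O-:9]`, where C4 carries a cyano group, N2 bears the formal positive charge and O9 the negative one. The other two come from `COC(=O)[C:5](SC)=[CH2:3]`, where C5 holds both the methylthio group and the ester group, and C3 is the methylene end. Two bonds form: C4-C5 is a new bond between the two substituted carbons, and O9-C3 is a new bond from the oxygen to the methylene end. In the drawn structures C4-N2 goes from triple to double, and C5-C3 drops to a single bond. What results is `COC(=O)[C@@:5]1(SC)[C:4](C#N)=[N:2][O:9][CH2:3]1`.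

The saddle point and the minima on both sides were optimised at B3LYP-D3(BJ)/def2-SVP; each other level is a single point on those structures. Before any energy, the convention: unless something else is named, an energy here is an electronic energy at B3LYP-D3(BJ)/def2-SVP in the gas phase, and a barrier is counted from the separated molecules.

What is open, then? What does each change of level do to the barrier, in which direction and by how much?

Take the shifts in the order of the names of the levels. With the other basis set, in electronic energy in the gas phase, the change from B3LYP-D3(BJ)/def2-SVP to B3LYP-D3(BJ)/6-31G(d)//B3LYP-D3(BJ)/def2-SVP lowers the barrier, counted from the separated molecules, by 2.1 kcal/mol. Next, in electronic energy in the gas phase, the change from B3LYP-D3(BJ)/def2-SVP to M06-2X/6-311+G(d,p)//B3LYP-D3(BJ)/def2-SVP raises the barrier, counted from the separated molecules, by 4.9 kcal/mol. After that, in electronic energy in the gas phase, the change from B3LYP-D3(BJ)/def2-SVP to PBE0-D3(BJ)/def2-TZVP//B3LYP-D3(BJ)/def2-SVP raises the barrier, counted from the separated molecules, by 2.4 kcal/mol. Two levels remain. For one of them, in electronic energy in the gas phase, the change from B3LYP-D3(BJ)/def2-SVP to ωB97X-D/6-311+G(d,p)//B3LYP-D3(BJ)/def2-SVP raises the barrier, counted from the separated molecules, by 5.1 kcal/mol. For the other, in electronic energy in the gas phase, the change from B3LYP-D3(BJ)/def2-SVP to ωB97X-D/def2-TZVP//B3LYP-D3(BJ)/def2-SVP raises the barrier, counted from the separated molecules, by 7.1 kcal/mol.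

Now the barriers themselves, in the same order: keeping the structures of the saddle point and of the minima on both sides as B3LYP-D3(BJ)/def2-SVP gave them, the barrier in electronic energy above the separated molecules in the gas phase is 9.7 kcal/mol at B3LYP-D3(BJ)/def2-SVP, 7.7 kcal/mol at B3LYP-D3(BJ)/6-31G(d), 14.6 kcal/mol at M06-2X/6-311+G(d,p), 12.2 kcal/mol at PBE0-D3(BJ)/def2-TZVP, 14.8 kcal/mol at ωB97X-D/6-311+G(d,p) and 16.8 kcal/mol at ωB97X-D/def2-TZVP.

How much energy does the ring closure set free, level by level? At the geometry's own level the computed value is a -40.0 kcal/mol reaction energy in electronic energy between the separate, relaxed molecules of the two sides at B3LYP-D3(BJ)/def2-SVP in the gas phase. The first single point gives a -43.4 kcal/mol reaction energy in electronic energy between the separate, relaxed molecules of the two sides at B3LYP-D3(BJ)/6-31G(d)//B3LYP-D3(BJ)/def2-SVP in the gas phase. Then comes a -47.7 kcal/mol reaction energy in electronic energy between the separate, relaxed molecules of the two sides at M06-2X/6-311+G(d,p)//B3LYP-D3(BJ)/def2-SVP in the gas phase. The next entry is a -44.2 kcal/mol reaction energy in electronic energy between the separate, relaxed molecules of the two sides at PBE0-D3(BJ)/def2-TZVP//B3LYP-D3(BJ)/def2-SVP in the gas phase. The remaining pair begins with a -45.0 kcal/mol reaction energy in electronic energy between the separate, relaxed molecules of the two sides at ωB97X-D/6-311+G(d,p)//B3LYP-D3(BJ)/def2-SVP in the gas phase. It closes with a -42.9 kcal/mol reaction energy in electronic energy between the separate, relaxed molecules of the two sides at ωB97X-D/def2-TZVP//B3LYP-D3(BJ)/def2-SVP in the gas phase.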